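`NC(=O)[C:3](CCC/[CH:7]=[CH:9]/[CH:6]=[CH2:2])=[CH2:1]`

C3 carries the amide group and a chain of three methylene carbons, and its double bond runs to C1, a methylene end. That chain ends at C7. C7 is double-bonded to C9, and C6, joined to C9 by a single bond, is double-bonded to the methylene end C2.

The step as drawn is `NC(=O)[C:3](CCC/[CH:7]=[CH:9]/[CH:6]=[CH2:2])=[CH2:1]>>NC(=O)[C@@:3]12CCC[C@H:7]1[CH:9]=[CH:6][CH2:2][CH2:1]2`.

As drawn, from left to right, this step is an intramolecular Diels-Alder reaction.

C2-C1 and C7-C3 form. C6-C9 rises to a double bond, while C2-C6, C9-C7 and C1-C3 each drop to a single bond. The product holds a six-membered ring fused to a five-membered ring. The path studied has the trans transition state, with the amide carbonyl group s-trans to the C1-C3 double bond.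

What should the structures lead one to expect? The forecaster reasoned that the amide group should polarize the dienophile and bring the barrier below that of an unactivated alkene. It expected the two groups on C3 to hinder the bond forming to C7, so the barrier should stay in the range of thermal intramolecular cycloadditions. The forecaster reasoned that trading two pi bonds for two sigma bonds should run strongly downhill. It expected the trans fusion of the rings and the lost conjugation of the amide to give some of that back.

How high is the climb? The setting, unless another is named: electronic energy, ωB97M-V/def2-TZVP//B3LYP-D3(BJ)/def2-SVP, the gas phase, with a barrier measured from the reactant at its lowest located minimum. The calculation finds a 24.7 kcal/mol barrier in electronic energy above the reactant at its lowest located minimum at ωB97M-V/def2-TZVP//B3LYP-D3(BJ)/def2-SVP in the gas phase. The blind forecast of 24.0 kcal/mol for the barrier in electronic energy above the reactant at its lowest located minimum at ωB97M-V/def2-TZVP//B3LYP-D3(BJ)/def2-SVP in the gas phase came out 0.7 kcal/mol too low, which counts as a hit.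

What does the number become in other kinds of energy? The next kind brings a 25.5 kcal/mol barrier in electronic energy with zero-point energy above the reactant at its lowest located minimum at ωB97M-V/def2-TZVP//B3LYP-D3(BJ)/def2-SVP in the gas phase. Then comes a 24.2 kcal/mol barrier in enthalpy above the reactant at its lowest located minimum at ωB97M-V/def2-TZVP//B3LYP-D3(BJ)/def2-SVP in the gas phase. The thermal corrections lead on to a 28.7 kcal/mol barrier in free energy (harmonic, 1 atm) above the reactant at its lowest located minimum at ωB97M-V/def2-TZVP//B3LYP-D3(BJ)/def2-SVP in the gas phase. A different handling of the low modes gives a 27.6 kcal/mol barrier in free energy (low modes after Grimme, 1 atm) above the reactant at its lowest located minimum at ωB97M-V/def2-TZVP//B3LYP-D3(BJ)/def2-SVP in the gas phase.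

The standard state of a free energy for a dissolved species is the reference concentration at which that free energy is quoted. The molar reference gives a 28.7 kcal/mol barrier in free energy (harmonic, 1 M) above the reactant at its lowest located minimum at ωB97M-V/def2-TZVP//B3LYP-D3(BJ)/def2-SVP in the gas phase. Beside it stands a 27.6 kcal/mol barrier in free energy (low modes after Grimme, 1 M) above the reactant at its lowest located minimum at ωB97M-V/def2-TZVP//B3LYP-D3(BJ)/def2-SVP in the gas phase.

What do other levels make of the same geometries? Side by side, on the geometries optimised at B3LYP-D3(BJ)/def2-SVP, the saddle point's and those of the minima on both sides, the barrier in electronic energy above the reactant at its lowest located minimum in the gas phase comes to 19.7 kcal/mol at B3LYP-D3(BJ)/def2-SVP, 22.9 kcal/mol at M06-2X/6-311+G(d,p), 21.6 kcal/mol at M06-2X/6-31G(d), 27.0 kcal/mol at ωB97X-D/def2-TZVP and 24.7 kcal/mol at ωB97M-V/def2-TZVP. Set against the level of the geometries, in electronic energy in the gas phase, the change from B3LYP-D3(BJ)/def2-SVP to M06-2X/6-31G(d)//B3LYP-D3(BJ)/def2-SVP raises the barrier, counted from the reactant at its lowest located minimum, by 1.9 kcal/mol. Next, in electronic energy in the gas phase, the change from B3LYP-D3(BJ)/def2-SVP to M06-2X/6-311+G(d,p)//B3LYP-D3(BJ)/def2-SVP raises the barrier, counted from the reactant at its lowest located minimum, by 3.2 kcal/mol. Lastly, in electronic energy in the gas phase, the change from B3LYP-D3(BJ)/def2-SVP to ωB97X-D/def2-TZVP//B3LYP-D3(BJ)/def2-SVP raises the barrier, counted from the reactant at its lowest located minimum, by 7.3 kcal/mol.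

Where does the step lead? The path ends in a reaction energy of -30.7 kcal/mol in electronic energy between the minima at the two ends of the path at ωB97M-V/def2-TZVP//B3LYP-D3(BJ)/def2-SVP in the gas phase. The step carries a reaction energy of -32.4 kcal/mol in electronic energy between the reactant and the product, each at its lowest located minimum at ωB97M-V/def2-TZVP//B3LYP-D3(BJ)/def2-SVP in the gas phase. The path shows a reaction energy of -26.1 kcal/mol in electronic energy between the minima at the two ends of the path at B3LYP-D3(BJ)/def2-SVP in the gas phase. The blind forecast of -38.0 kcal/mol for the reaction energy in electronic energy between the reactant and the product, each at its lowest located minimum at ωB97M-V/def2-TZVP//B3LYP-D3(BJ)/def2-SVP in the gas phase came out 5.6 kcal/mol too low.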